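The question is how high the barrier of the step below stands at each of five levels of theory, with the structures kept as optimised at one of them.

The step is `c1ccc(-[c:5]2o[cH:6][cH:8][cH:2]2)cc1.FC(F)(F)[CH:7]=[O:9]>>FC(F)(F)[C@@H:7]1[C@@:5]2(c3ccccc3)O[C@H:6]([CH:8]=[CH:2]2)[O:9]1`. In the five-membered ring of `c1ccc(-[c:5]2[cH:2][cH:8][cH:6]o2)cc1`, C5 bears the phenyl group and stands next to the ring oxygen, and C6, on the other side of that oxygen, bears a hydrogen. In `[O:9]=[CH:7]C(F)(F)F`, the carbonyl carbon C7 bears the trifluoromethyl group and a hydrogen, and O9 is its oxygen. Two bonds form, C5-C7 and C6-O9. C7-O9 drops to a single bond, C5-C2 and C8-C6 drop to single bonds, and C2-C8 rises to a double bond. The step drawn here, read from left to right, is a hetero-Diels-Alder reaction of a diene with a heterodienophile.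

The saddle point and the minima on both sides were optimised at B3LYP-D3(BJ)/def2-SVP in gas phase. At the saddle point the reacting atoms form a ring of six atoms, and its shape is endo with respect to the trifluoromethyl group. Every other level is a single point on these structures.

How high is the barrier, and what is the reaction energy? For the energies, unless the sentence names something else, read every energy as electronic energy at B3LYP-D3(BJ)/def2-SVP in the gas phase and every barrier as measured from the separated molecules. The calculation finds a barrier that comes to 15.5 kcal/mol above the separated molecules, in electronic energy at B3LYP-D3(BJ)/def2-SVP in the gas phase. Beside it stands a reaction energy that comes to 1.8 kcal/mol between the separate, relaxed molecules of the two sides, in electronic energy at B3LYP-D3(BJ)/def2-SVP in the gas phase.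

What does the dispersion term do to the barrier? At B3LYP-D3(BJ)/def2-SVP, in electronic energy, the D3(BJ) dispersion term lowers the barrier, counted from the separated molecules, by 8.2 kcal/mol.

What do the levels without that term give? The first keeps the same basis set. The step shows a barrier that comes to 23.7 kcal/mol above the separated molecules, in electronic energy at B3LYP/def2-SVP//B3LYP-D3(BJ)/def2-SVP in the gas phase. With it goes a reaction energy that comes to 10.1 kcal/mol between the separate, relaxed molecules of the two sides, in electronic energy at B3LYP/def2-SVP//B3LYP-D3(BJ)/def2-SVP in the gas phase.

A second basis set comes next. Here the step shows a barrier that comes to 22.6 kcal/mol above the separated molecules, in electronic energy at B3LYP/6-31G(d)//B3LYP-D3(BJ)/def2-SVP in the gas phase. With it goes a reaction energy that comes to 8.4 kcal/mol between the separate, relaxed molecules of the two sides, in electronic energy at B3LYP/6-31G(d)//B3LYP-D3(BJ)/def2-SVP in the gas phase. Set against B3LYP-D3(BJ)/def2-SVP, B3LYP/6-31G(d)//B3LYP-D3(BJ)/def2-SVP raises the barrier, counted from the separated molecules, by 7.1 kcal/mol; both barriers are in electronic energy in the gas phase.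

Two levels with other functionals remain. The first of them assigns the step a barrier that comes to 17.9 kcal/mol above the separated molecules, in electronic energy at M06-2X/def2-TZVP//B3LYP-D3(BJ)/def2-SVP in the gas phase. Its counterpart for the two sides is a reaction energy that comes to -0.5 kcal/mol between the separate, relaxed molecules of the two sides, in electronic energy at M06-2X/def2-TZVP//B3LYP-D3(BJ)/def2-SVP in the gas phase. Set against B3LYP-D3(BJ)/def2-SVP, M06-2X/def2-TZVP//B3LYP-D3(BJ)/def2-SVP raises the barrier, counted from the separated molecules, by 2.4 kcal/mol; both barriers are in electronic energy in the gas phase.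

The last level assigns the step a barrier that comes to 17.9 kcal/mol above the separated molecules, in electronic energy at ωB97X-D/6-311+G(d,p)//B3LYP-D3(BJ)/def2-SVP in the gas phase. Its counterpart for the two sides is a reaction energy that comes to 0.0 kcal/mol between the separate, relaxed molecules of the two sides, in electronic energy at ωB97X-D/6-311+G(d,p)//B3LYP-D3(BJ)/def2-SVP in the gas phase. Set against B3LYP-D3(BJ)/def2-SVP, ωB97X-D/6-311+G(d,p)//B3LYP-D3(BJ)/def2-SVP raises the barrier, counted from the separated molecules, by 2.4 kcal/mol; both barriers are in electronic energy in the gas phase.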